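The bonds to be made and broken stand in the drawing itself: `Clc1ccccc1[C@@H:2]1[CH:7]=[CH:1][S:3]1>>Clc1ccccc1/[CH:2]=[CH:7]/[CH:1]=[S:3]`. S3-C2 breaks. C1-C7 drops to a single bond, while C7-C2 rises to a double bond and S3-C1 rises to a double bond. No atom arrives or leaves, and no connection appears between atoms that were apart. What else does the drawing establish? On the left stands a ring of four members, one sulfur and three carbons. C2 carries the chlorophenyl group and one hydrogen, and the ring joins it to S3 and C7. On the right stands an open chain with the chlorophenyl group at one end and a carbon-sulfur double bond at the other.

The step drawn here, read from left to right, is a four-electron ring opening of a 2H-thiete.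

What has to be known now? How high is the saddle point between these two structures? Does that height stay put when the kind of energy changes? And where does the step end up? A barrier quoted with no convention is an empty figure, so the convention has to be stated. What follows is electronic energy at ωB97M-V/def2-TZVP on geometries from B3LYP-D3(BJ)/def2-SVP in the gas phase, with each barrier counted from the reactant at its lowest located minimum, wherever nothing else is named. On that footing, the calculation gives the saddle point a 23.0 kcal/mol barrier above the reactant at its lowest located minimum, in electronic energy at ωB97M-V/def2-TZVP//B3LYP-D3(BJ)/def2-SVP in the gas phase.

Is that the whole answer? A bare electronic energy leaves out zero-point motion, and that term has to be examined next. With it counted, the step has a 22.2 kcal/mol barrier above the reactant at its lowest located minimum, in electronic energy with zero-point energy at ωB97M-V/def2-TZVP//B3LYP-D3(BJ)/def2-SVP in the gas phase.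

Enthalpy is the next kind to check. The enthalpy of activation is the enthalpy difference between the transition state and the reactant: the electronic energy difference plus the zero-point and thermal terms. For this step it comes out as a 22.0 kcal/mol barrier above the reactant at its lowest located minimum, in enthalpy at ωB97M-V/def2-TZVP//B3LYP-D3(BJ)/def2-SVP in the gas phase.

What happens once free energy is the measure? The harmonic treatment yields a 22.5 kcal/mol barrier above the reactant at its lowest located minimum, in free energy (harmonic, 1 atm) at ωB97M-V/def2-TZVP//B3LYP-D3(BJ)/def2-SVP in the gas phase. That treatment leaves a further question open. The answer here is a 22.3 kcal/mol barrier above the reactant at its lowest located minimum, in free energy (low modes after Grimme, 1 atm) at ωB97M-V/def2-TZVP//B3LYP-D3(BJ)/def2-SVP in the gas phase.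

One test remains, the standard state. The harmonic route comes to a 22.5 kcal/mol barrier above the reactant at its lowest located minimum, in free energy (harmonic, 1 M) at ωB97M-V/def2-TZVP//B3LYP-D3(BJ)/def2-SVP in the gas phase, and the low-mode route comes to a 22.3 kcal/mol barrier above the reactant at its lowest located minimum, in free energy (low modes after Grimme, 1 M) at ωB97M-V/def2-TZVP//B3LYP-D3(BJ)/def2-SVP in the gas phase.

And where does the open chain stand relative to the ring? The step has a reaction energy that comes to -11.6 kcal/mol between the minima at the two ends of the path, in electronic energy at B3LYP-D3(BJ)/def2-SVP in the gas phase. It also has a reaction energy that comes to -3.3 kcal/mol between the minima at the two ends of the path, in electronic energy at ωB97M-V/def2-TZVP//B3LYP-D3(BJ)/def2-SVP in the gas phase.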